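`C[C:8](=[O:1])[C:5](C1CCCC1)=[C:7]=[O:2].C[C:10]#[CH:6]`

Start with what the drawing shows. In the ketene partner, C8 carries a methyl group and is double-bonded to the ketone oxygen O1. Next to it stands C5, which bears the cyclopentyl ring and is double-bonded to C7, the ketene carbon that holds O2. In the alkyne partner, C10 carries a methyl group and C6 carries a hydrogen. The reaction as drawn is `C[C:8](=[O:1])[C:5](C1CCCC1)=[C:7]=[O:2].C[C:10]#[CH:6]>>C[c:8]1[o:1][cH:6][c:10](C)[c:7](=[O:2])[c:5]1C1CCCC1`.

As drawn, from left to right, this step is a [4+2] cycloaddition of an alpha-oxoketene with an alkyne to a 4H-pyran-4-one.

The new bonds are O1-C6 and C7-C10. In the drawn product, C8 keeps its methyl group, C5 keeps the cyclopentyl ring, and C7 holds O2 as a carbonyl group between C5 and C10. C6 keeps its hydrogen and C10 its methyl group.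

The forecaster pictured the ketene partner as a four-atom unit spanning O1, C8, C5 and C7. It reasoned that C7 would be the most electrophilic site, sitting between two cumulated double bonds. The forecaster expected the alkyne to lean toward C7, so that C7-C10 would change first and O1-C6 would trail. The path should run in one stage, with no real intermediate on the way. The forecaster thought the transition state would be central, since one bond would be well along while the other had barely begun. It reasoned that an alkyne would be a poor partner because a linear carbon would have to bend, and that the barrier would reflect this.

Now to the calculation. For the energies that come, unless something else is named, an energy here is an electronic energy at B3LYP-D3(BJ)/def2-SVP in the gas phase, and a barrier is counted from the complex of the two partners. By bond order is meant the Wiberg bond order in the IAO basis, by charge the IAO charge.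

The atoms to watch are O1 and C6 on one side, C7 and C10 on the other. 3% into the stretch of the path in which the bonds change, the electronic energy at B3LYP-D3(BJ)/def2-SVP in the gas phase stands at 15.9 kcal/mol above the complex of the two partners; O1-C6 is 2.42 Å long (bond order 0.05), C7-C10 is 2.49 Å long (0.08).

Where does the transition state lie? The transition state comes at 34% of the stretch of the path in which the bonds change. The blind forecast that the transition state would be central does not hold: the two forming bonds have made 25% of their change in bond order at the transition state, on average: by that measure (under 40% early, over 60% late) it is early; where it lies on the way, in per cent of the stretch, is another measure.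

How high is that pass? The calculation gives a barrier in electronic energy above the complex of the two partners at ωB97M-V/def2-TZVP//B3LYP-D3(BJ)/def2-SVP in the gas phase that comes to 29.8 kcal/mol. Alongside it stands a barrier in electronic energy above the complex of the two partners at B3LYP-D3(BJ)/def2-SVP in the gas phase that comes to 23.4 kcal/mol. The blind forecast of 23.0 kcal/mol for the barrier in electronic energy above the complex of the two partners at B3LYP-D3(BJ)/def2-SVP in the gas phase came out 0.4 kcal/mol too low, which counts as a hit.

Do the two new bonds change together or one after the other? The blind forecast that C7-C10 would change before O1-C6 along the path has the numbers leaning for it: they put C7-C10 ahead, though not by enough on every measure for a firm call. Bond by bond, O1-C6 is half changed at 57% of the stretch of the path in which the bonds change, and C7-C10 is half changed at 46% of that stretch. On the shape of the path, the blind forecast that the path would run in one stage holds: the path has a single stage.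

Now look again at O1 with C6 and C7 with C10. 100% into the stretch of the path in which the bonds change, the electronic energy at B3LYP-D3(BJ)/def2-SVP in the gas phase stands at 37.6 kcal/mol below the complex of the two partners; O1-C6 is 1.41 Å long (bond order 1.03), C7-C10 is 1.49 Å long (1.01).

At 100% of that stretch the path is not yet at its end: the energy there lies 22.6 kcal/mol above the minimum at the product end of the path.

The calculation finds a -60.2 kcal/mol reaction energy in electronic energy between the minima at the two ends of the path at B3LYP-D3(BJ)/def2-SVP in the gas phase.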